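The question is which bonds of this chlorinated cyclic sulfone change in its one step, and how high that step's barrier stands. The answer starts from the reactant, `CN(C)C(=O)[C:7]1=[C:4](Cl)[CH2:8][S:1](=O)(=O)[CH2:2]1`, a five-membered ring of one sulfur and four carbons. S1 carries two oxygens and stands between two methylene carbons, C2 and C8. C8 is bonded to C4, which bears the chlorine, and C2 is bonded to C7, which bears the dimethylamide group through its carbonyl carbon. C4 and C7 share the ring's one double bond, so each methylene carbon stands next to one end of that double bond and S1 stands two bonds from C4 and from C7.

The reaction as drawn is `CN(C)C(=O)[C:7]1=[C:4](Cl)[CH2:8][S:1](=O)(=O)[CH2:2]1>>CN(C)C(=O)[C:7]([C:4](Cl)=[CH2:8])=[CH2:2].O=[S:1]=O`. The right-hand side holds two molecules, the open-chain `[CH2:8]=[C:4](Cl)[C:7](=[CH2:2])C(=O)N(C)C` and `O=[S:1]=O`, which is sulfur dioxide. S1 leaves with its two oxygens. C8-S1 breaks and C2-S1 breaks, and with them the ring is gone. C8-C4 rises to a double bond, C7-C2 rises to a double bond, and C4-C7 drops to a single bond. The chlorine stays on C4 and the dimethylamide group stays on C7. C8 and C2 are now the terminal methylene ends of a four-carbon chain, a diene. No bond forms between atoms that were apart: each carbon-carbon link of that chain already stands in the ring, and its order alone changes. Drawn with arrows, three electron pairs move around the ring: one carbon-sulfur pair goes into the new double bond at one methylene end, the old ring double bond shifts toward the other, and the second carbon-sulfur pair stays on sulfur as its lone pair.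

Each number in a solvent rests on single points at the gas-phase geometries, in electronic energy at B3LYP-D3(BJ)/def2-SVP, and is set against the gas phase; the barrier is counted from the minimum at the reactant end of the path; up to 0.5 kcal/mol counts as about the same. The saddle point of interest lies on the path from the ring to these two molecules. The calculation gives this step a barrier of 20.3 kcal/mol in the gas phase. The reactant end of this path is the ring with S1 bonded to both C2 and C8. For acetonitrile, the conductor-like model raises the barrier by 1.2 kcal/mol; SMD raises it by 1.3 kcal/mol. For toluene, the conductor-like model raises the barrier by 0.7 kcal/mol; SMD raises it by 0.8 kcal/mol. Acetonitrile and toluene leave the barrier about where the other does, 0.5 kcal/mol apart, both in the conductor-like model. Charges are IAO charges. The labelled atoms are S1 and the four ring carbons C2, C4, C7 and C8; at them C8-S1 and C2-S1 break, C8-C4 and C7-C2 rise to double bonds, and C4-C7 drops to a single bond. The labelled atoms bear 0.66 e less charge, whatever its sign, at the transition state than at the reactant end of the path. Of every 100 steps computed alike whose labelled atoms bear over 0.10 e less charge, signs aside, at the transition state, acetonitrile in the conductor-like model lowers the barrier in 31, leaves it about the same in 36 and raises it in 33: this step is one of the 33 with the higher barrier; in SMD acetonitrile raises this step's barrier. On the same geometries the more reliable ωB97M-V/def2-TZVP gives this step a gas-phase barrier of 35.3 kcal/mol.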